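What happens at each labelled atom when this carbodiimide meets acetic acid?

Start with the groups on the reacting atoms in `C[N:4]=[C:8]=[N:3]c1ccoc1.C[C:5](=[O:1])[OH:6]>>C/[N:4]=[C:8](/[NH:3]c1ccoc1)[O:1][C:5](C)=[O:6]`: C8 carries double bonds to N4 and N3, N4 bears a methyl group, and N3 bears a furan ring through a ring carbon that has no bond to the ring oxygen. The step drawn here, read from left to right, is an addition of a carboxylic acid to a carbodiimide over a ring of six, giving the O-acylisourea. The acid brings C5, which bears a methyl group, a double bond to O1 and a single bond to O6, and O6 carries H6. Take the hydrogen: H6 passes from O6 to N3, so O6-H6 breaks and N3-H6 forms. N3 then holds the furan ring, the former H6 and C8, and N3-C8 drops to a single bond. At the other oxygen of the acid, O1 joins C8, and the new bond C8-O1 links the two molecules. O1-C5 drops to a single bond, and C5-O6 rises to a double bond.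

No structure was relaxed in a solvent model: each such model acts on the gas-phase geometries as they are; each barrier stands above the separated molecules; all barriers rest on electronic energies from B3LYP-D3(BJ)/def2-SVP. This step's barrier stands at 6.9 kcal/mol in a conductor-like polarizable continuum model of acetonitrile and at 7.7 kcal/mol in the SMD (solvation model based on density) continuum model of acetonitrile, a shift of +0.8 kcal/mol with the change of model. Among the steps counted for the class, 47 in all, the shift of the barrier has +0.9 kcal/mol as its median and +0.6 kcal/mol to +1.2 kcal/mol as the span of eight in ten; this step, itself counted, lies within that span. Should a further step of the class come up, the class's rule gives that step's barrier in the SMD model of acetonitrile as the one in the conductor-like model of acetonitrile plus 0.9 kcal/mol; the margin on that is 0.3 kcal/mol, the span's greatest distance from the median; the margin is as wide as the shift scatters in the class and says nothing of a model's accuracy. Taking this step as the case, 6.9 kcal/mol plus 0.9 kcal/mol is 7.8 kcal/mol, beside 7.7 kcal/mol computed in the SMD model of acetonitrile; the two lie 0.1 kcal/mol apart, inside the margin; with nothing added the gap would be 0.8 kcal/mol. On the same geometries the more reliable ωB97M-V/def2-TZVP puts this step's gas-phase barrier 6.0 kcal/mol higher than B3LYP-D3(BJ)/def2-SVP does.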